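Look at the step as drawn, `CC[CH:8]=[N+:7]=[N-:2].C[C:6]#[C:1]CO>>CC[C@H:8]1[N:7]=[N:2][C:6](C)=[C:1]1CO`, and start with the groups. C8 carries an ethyl group and one hydrogen, and it is joined to N7. On the other partner, C6 carries a methyl group and C1 carries a hydroxymethyl group, with a triple bond between them. N2 is the terminal nitrogen of the diazo unit and carries nothing else.

The step drawn here, read from left to right, is a 1,3-dipolar cycloaddition of a diazo compound to an alkyne.

What must change? Two bonds form, C8-C1 and N2-C6. C8-N7 drops to a single bond, C1-C6 drops from a triple to a double bond, and the product holds a ring of five atoms: C8, N7, N2, C6 and C1. The ethyl group stays on C8, the methyl group stays on C6, and the hydroxymethyl group stays on C1.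

How high should the climb be, judging from the structures alone? The forecaster reasoned that the methyl and hydroxymethyl groups would activate the alkyne only weakly. It thought the electronic match between the two partners poor. The forecaster expected that poor match to keep the barrier up. And the energy of the whole step? The forecaster argued that trading a triple bond and the cumulated double bonds of the diazo group for new sigma bonds in a ring should release a great deal of energy. It reasoned that the weak pi bond of the alkyne would add to that release.

Now you need a convention. One saddle point can carry several barriers, all correct, and you must say which one you mean. Here, unless something else is named, an energy here is an electronic energy at ωB97M-V/def2-TZVP on geometries from B3LYP-D3(BJ)/def2-SVP in the gas phase and a barrier is counted from the separated molecules. The calculation gives a barrier of 14.3 kcal/mol in electronic energy above the separated molecules at ωB97M-V/def2-TZVP//B3LYP-D3(BJ)/def2-SVP in the gas phase. The blind forecast of 18.0 kcal/mol for the barrier in electronic energy above the separated molecules at ωB97M-V/def2-TZVP//B3LYP-D3(BJ)/def2-SVP in the gas phase proved 3.7 kcal/mol too high.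

How far does the number move when you change the method and keep the structures? Level after level on the same structures (the saddle point and the minima on both sides, from B3LYP-D3(BJ)/def2-SVP), the barrier in electronic energy above the separated molecules in the gas phase reads 11.0 kcal/mol at B3LYP-D3(BJ)/def2-SVP, 13.6 kcal/mol at M06-2X/6-311+G(d,p), 15.8 kcal/mol at M06-2X/def2-TZVP, 12.5 kcal/mol at PBE0-D3(BJ)/def2-TZVP and 14.3 kcal/mol at ωB97M-V/def2-TZVP. Now take the shifts one at a time. To begin with, set against B3LYP-D3(BJ)/def2-SVP, M06-2X/6-311+G(d,p)//B3LYP-D3(BJ)/def2-SVP raises the barrier, counted from the separated molecules, by 2.6 kcal/mol; both barriers are in electronic energy in the gas phase. Next, set against B3LYP-D3(BJ)/def2-SVP, M06-2X/def2-TZVP//B3LYP-D3(BJ)/def2-SVP raises the barrier, counted from the separated molecules, by 4.8 kcal/mol; both barriers are in electronic energy in the gas phase. Finally, set against B3LYP-D3(BJ)/def2-SVP, PBE0-D3(BJ)/def2-TZVP//B3LYP-D3(BJ)/def2-SVP raises the barrier, counted from the separated molecules, by 1.5 kcal/mol; both barriers are in electronic energy in the gas phase.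

Where does the step lead? The path closes with a reaction energy that comes to -54.9 kcal/mol in electronic energy between the minima at the two ends of the path at ωB97M-V/def2-TZVP//B3LYP-D3(BJ)/def2-SVP in the gas phase. You also find a reaction energy that comes to -51.8 kcal/mol in electronic energy between the minima at the two ends of the path at B3LYP-D3(BJ)/def2-SVP in the gas phase. Beside these stands a reaction energy that comes to -59.0 kcal/mol in electronic energy between the separate, relaxed molecules of the two sides at ωB97M-V/def2-TZVP//B3LYP-D3(BJ)/def2-SVP in the gas phase. The blind forecast of -52.0 kcal/mol for the reaction energy in electronic energy between the separate, relaxed molecules of the two sides at ωB97M-V/def2-TZVP//B3LYP-D3(BJ)/def2-SVP in the gas phase proved 7.0 kcal/mol too high.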